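`[CuH:4]<-1(<-[C]2N(C(=C(N2C)C)C)C)<-[CH2:3]=[CH:2]1CO[C@]1(C(F)(F)F)c2c(NC(=O)O1)ccc(Cl)c2`

An allyl ether is bound to copper through its terminal alkene, C2-C3, in this complex: `[CuH:4]<-1(<-[C]2N(C(=C(N2C)C)C)C)<-[CH2:3]=[CH:2]1CO[C@]1(C(F)(F)F)c2c(NC(=O)O1)ccc(Cl)c2>>[Cu:4]([CH2:3][CH2:2]CO[C@@]1(C(F)(F)F)OC(=O)Nc2ccc(Cl)cc12)<-[C]1N(C)C(C)=C(N1C)C`. The substituent on C2 is a methylene ether that ends in a fused ring system, a cyclic carbamate joined to a chlorinated benzene ring, and the carbon holding the ether oxygen also carries a trifluoromethyl group. An arrow in the drawing marks a ligand atom that lends electrons to the metal, and neighbouring carbons with arrows are held side-on as one unit. H4 is bonded to Cu4 as well, and the metal thereby holds hydrogen, alkene and carbene together. At the start Cu4 holds a tetramethyl imidazolylidene carbene. As drawn, the step is an insertion of an alkene into a copper-hydrogen bond that leaves copper on the end carbon. In the drawing C2-H4 forms, and Cu4-H4 and Cu4-C2 break. Which alkene carbon receives the hydrogen, and which one keeps the metal? The direction of addition was set by the drawing and not found by the calculation, and the direction with Cu4 on C2 is not part of this account. In the drawn final form Cu4 is bonded to C3, and the carbene stays on the metal. Does another group of the molecule take part? No other reactive group of the molecule was tested. Which spin state does the complex carry? The complex was computed as a singlet at all three points. Both energies and geometries were computed with a neural network potential, OrbMol v2; the potential was trained to reproduce ωB97M-V/def2-TZVPD, and geometries and energies carry a correction from a small network, which learned at that level from related steps but from none that leave copper on the end carbon. What happens around the metal on the way to the top of the barrier? Cu4-H4 is 1.56 Å in the starting form and 1.62 Å at the top of the barrier; in the starting form Cu4-C2 is 2.02 Å, at the top of the barrier 2.04 Å. How does the alkene respond, and where does the migrating hydrogen stand at that point? In the starting form C2-C3 is 1.39 Å, at the top of the barrier 1.45 Å, and C2-H4 is 1.58 Å at the top of the barrier. No bond lengths are quoted for the end, as too few were checked. How much energy does the step take, and where does it end? The scale is gas-phase electronic energy, from the starting form. The insertion requires a climb of 12.6 kcal/mol to the saddle point. A single starting conformer stands behind the barrier. The end lies 23.9 kcal/mol below the start. Electronic energies hold no zero-point energy, while a hydrogen moves in this step. This is a single step of the cycle, from a complex taken as formed.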